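`COC(=O)[CH:1]=[N+:7]=[N-:6].O=[N+]([O-])[C:3]1=[CH:2]CCC1`

What does "the barrier" of this step mean, given that one saddle point can be quoted as several different numbers?

The ring in which the bonds change holds five atoms, C1, N7, N6, C2 and C3, and the step is drawn as `COC(=O)[CH:1]=[N+:7]=[N-:6].O=[N+]([O-])[C:3]1=[CH:2]CCC1>>COC(=O)[C@H:1]1[N:7]=[N:6][C@@H:2]2CCC[C@:3]12[N+](=O)[O-]`. C1 is the diazo carbon, which bears the ester group and a hydrogen; N7 is bonded to C1, and N6 is the terminal nitrogen. C3 and C2 are the doubly bonded carbons of the five-membered carbocycle, and C3 bears the nitro group. In the product C1-C3 is a new bond and N6-C2 is a new bond. C1-N7 drops to a single bond, and C3-C2 drops to a single bond. The step drawn here, read from left to right, is a 1,3-dipolar cycloaddition of a diazo compound to an alkene.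

How high is the saddle point above the separated molecules? How far does that number move with the kind of energy, with the level of theory and with the medium?

Unless the sentence names something else, read every energy as electronic energy at ωB97M-V/def2-TZVP on geometries from B3LYP-D3(BJ)/def2-SVP in the gas phase and every barrier as measured from the separated molecules. The saddle point has a barrier of 16.5 kcal/mol in electronic energy above the separated molecules at ωB97M-V/def2-TZVP//B3LYP-D3(BJ)/def2-SVP in the gas phase.

The kind of energy is the first thing to vary. Zero-point energy is the vibrational energy that a molecule retains even at absolute zero. With this term included, the saddle point has a barrier of 17.9 kcal/mol in electronic energy with zero-point energy above the separated molecules at ωB97M-V/def2-TZVP//B3LYP-D3(BJ)/def2-SVP in the gas phase. As a shift, going from electronic energy to electronic energy with zero-point energy at B3LYP-D3(BJ)/def2-SVP in the gas phase raises the barrier, counted from the separated molecules, by 1.4 kcal/mol. Enthalpy is the next kind, and the saddle point has a barrier of 17.2 kcal/mol in enthalpy above the separated molecules at ωB97M-V/def2-TZVP//B3LYP-D3(BJ)/def2-SVP in the gas phase. In the same terms, going from electronic energy to enthalpy at B3LYP-D3(BJ)/def2-SVP in the gas phase moves the barrier, counted from the separated molecules, by 0.7 kcal/mol: the two values count as about the same.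

Free energy comes next, in four forms. The harmonic form opens with a barrier of 31.9 kcal/mol in free energy (harmonic, 1 atm) above the separated molecules at ωB97M-V/def2-TZVP//B3LYP-D3(BJ)/def2-SVP in the gas phase. Stated as a shift, going from electronic energy to free energy (harmonic, 1 atm) at B3LYP-D3(BJ)/def2-SVP in the gas phase raises the barrier, counted from the separated molecules, by 15.4 kcal/mol. The treatment of the low modes is the next choice, and it brings a barrier of 32.4 kcal/mol in free energy (low modes after Grimme, 1 atm) above the separated molecules at ωB97M-V/def2-TZVP//B3LYP-D3(BJ)/def2-SVP in the gas phase. Stated the same way, going from electronic energy to free energy (low modes after Grimme, 1 atm) at B3LYP-D3(BJ)/def2-SVP in the gas phase raises the barrier, counted from the separated molecules, by 15.9 kcal/mol. The standard state is the final choice, and the harmonic form then has a barrier of 30.0 kcal/mol in free energy (harmonic, 1 M) above the separated molecules at ωB97M-V/def2-TZVP//B3LYP-D3(BJ)/def2-SVP in the gas phase. The form with the low modes treated has a barrier of 30.5 kcal/mol in free energy (low modes after Grimme, 1 M) above the separated molecules at ωB97M-V/def2-TZVP//B3LYP-D3(BJ)/def2-SVP in the gas phase.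

The geometries now stay as they are, and the level of theory is the thing to vary. Keeping the structures of the saddle point and of the minima on both sides as B3LYP-D3(BJ)/def2-SVP gave them, the barrier in electronic energy above the separated molecules in the gas phase is 11.6 kcal/mol at B3LYP-D3(BJ)/def2-SVP, 10.9 kcal/mol at B3LYP-D3(BJ)/6-31G(d), 16.7 kcal/mol at B3LYP-D3(BJ)/def2-TZVP and 16.5 kcal/mol at ωB97M-V/def2-TZVP. Taken as a shift, going from B3LYP-D3(BJ)/def2-SVP to B3LYP-D3(BJ)/6-31G(d)//B3LYP-D3(BJ)/def2-SVP, in electronic energy in the gas phase, moves the barrier, counted from the separated molecules, by 0.7 kcal/mol: the two values count as about the same. Likewise, going from B3LYP-D3(BJ)/def2-SVP to B3LYP-D3(BJ)/def2-TZVP//B3LYP-D3(BJ)/def2-SVP, in electronic energy in the gas phase, raises the barrier, counted from the separated molecules, by 5.1 kcal/mol.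

Does a continuum around the molecules move the number? At B3LYP-D3(BJ)/def2-SVP, in electronic energy, a conductor-like polarizable continuum model of acetonitrile in place of the gas phase moves the barrier, counted from the separated molecules, by 0.9 kcal/mol: the two values count as about the same. With the second model of that solvent, at B3LYP-D3(BJ)/def2-SVP, in electronic energy, the SMD (solvation model based on density) continuum model of acetonitrile in place of the gas phase moves the barrier, counted from the separated molecules, by 0.2 kcal/mol: the two values count as about the same. For the other solvent, at B3LYP-D3(BJ)/def2-SVP, in electronic energy, a conductor-like polarizable continuum model of toluene in place of the gas phase moves the barrier, counted from the separated molecules, by 0.6 kcal/mol: the two values count as about the same.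

Where does the step lead? The step shows a reaction energy that comes to -16.8 kcal/mol in electronic energy between the minima at the two ends of the path at B3LYP-D3(BJ)/def2-SVP in the gas phase. It also shows a reaction energy that comes to -26.1 kcal/mol in electronic energy between the minima at the two ends of the path at ωB97M-V/def2-TZVP//B3LYP-D3(BJ)/def2-SVP in the gas phase.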